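Picture what the forecaster had on the desk: the drawn structures, the bonds that change, the method and the medium. What was missing? Every number of the calculation.

Look at the reactant yourself, `[H]/N=[C:5]1\N[C:6](=O)[NH:4][C:2]1=O`. It is a ring of five atoms, and C5 carries an imine group outside the ring. On the product side you find two molecules, `O=[C:2]=[NH:4]` and `[H]/N=[c:5]1\[nH][c:6]1=O`. Which bonds must change? C2-C5 breaks, N4-C6 breaks, and C6-C5 forms. C2 and N4 leave in one fragment, and C5, C6 and the nitrogen between them are left as a ring of three atoms. The reacting atoms C2, N4, C6 and C5 make up a ring of four atoms at the saddle point.

How did the forecast run? The forecaster reasoned that the reactant is held down by delocalisation over its imine, its nitrogens and its two carbonyl groups, and that all of this would be given up on ring opening. It reasoned that the small ring of the product should be costly and that its nitrogen lone pair could do little for the ring carbonyl. The forecaster judged that the leaving fragment would not make up for this. From that cost it expected a high barrier. It also expected a saddle point that looks like the products, with C2-C5 stretched a long distance and C6-C5 still longer than a finished bond should be.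

Now the geometry. At the saddle point the calculation gives C6-C5 at 1.63 Å and C2-C5 at 2.38 Å and N4-C6 at 1.63 Å at the transition state. Set the two carbon-carbon contacts side by side: C2-C5 at the transition state, 2.38 Å, is longer than C6-C5, 1.63 Å.

How far has each bond come? You need a convention here: bond orders are Wiberg bond orders in the IAO basis and charges are IAO charges, at B3LYP-D3(BJ)/def2-SVP on the data set's geometries. On the breaking carbon-carbon bond, C2-C5 has made 86% of its change in bond order at the transition state, and on the new one, C6-C5 has made 69% of its change in bond order. For the breaking bond to nitrogen, N4-C6 has made 43% of its change in bond order. Comparing the two breaking bonds, the bond order of N4-C6 at the transition state, 0.62, is larger than that of C2-C5, 0.12. The fragment that leaves shows an N4-C2 bond order of 1.54 at the transition state. Averaged over the ring, the three forming and breaking bonds have made 66% of their change in bond order on average.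

Then the energies, and a word on how they are counted: unless something else is named, an energy here is an electronic energy at B3LYP-D3/TZVP in the gas phase, and a barrier is counted from the reactant as the data set optimised it on its own. The energies are the RGD1 data set's own, at B3LYP-D3/TZVP; the set assigned the saddle point to this reaction with a trained classifier and reports no path followed from it at a DFT level; bond orders and charges are ours, at B3LYP-D3(BJ)/def2-SVP on the data set's geometries. How high is the saddle point? The calculation gives a barrier of 117.8 kcal/mol in electronic energy at B3LYP-D3/TZVP in the gas phase (above the reactant as the data set optimised it on its own). Where do the two products lie? The calculation gives a reaction energy of 72.8 kcal/mol in electronic energy at B3LYP-D3/TZVP in the gas phase (between the molecules of the two sides, each as the data set optimised it on its own). For the back reaction it gives a reverse barrier of 45.0 kcal/mol in electronic energy at B3LYP-D3/TZVP in the gas phase (above the separate products, each as the data set optimised it on its own).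

Now go through the guesses with me, item by item. On the height: the blind forecast of 75.0 kcal/mol for the barrier in electronic energy at B3LYP-D3/TZVP in the gas phase (above the reactant as the data set optimised it on its own) came out 42.8 kcal/mol too low. On the new bond: the blind forecast of 1.90 Å for C6-C5 at the transition state came out 0.27 Å too long. On the breaking carbon-carbon bond: the forecast of 2.20 Å for C2-C5 came out 0.18 Å too short. On the look of the saddle point: the blind forecast that the transition state would be late holds: the transition state is late.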